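Which groups sit on or next to the reacting atoms? You can read them off the drawing: `CC(=O)[N-:5][N+:1](C)=[CH2:4].C/[CH:3]=[CH:9]/[N+](=O)[O-]>>CC(=O)[N:5]1[N:1](C)[CH2:4][C@@H:3](C)[C@@H:9]1[N+](=O)[O-]`. As drawn, from left to right, this step is a 1,3-dipolar cycloaddition of an azomethine imine to an alkene.

Start with the left-hand molecule, `[CH2:4]=[N+:1](C)[N-:5]C(C)=O`. Its N5 carries a formal negative charge and an acetyl group, and it is bonded to N1, which carries a formal positive charge and a methyl group. N1 is joined by a double bond to C4, a methylene end with two hydrogens. Now take the partner, `C/[CH:3]=[CH:9]/[N+](=O)[O-]`, an alkene with its double bond between C3 and C9, a methyl group on C3 and a nitro group on C9. What stands on the right? You find one molecule, `CC(=O)[N:5]1[C@@H:9]([N+](=O)[O-])[C@H:3](C)[CH2:4][N:1]1C`, with a five-membered ring of N5, N1, C4, C3 and C9, and no formal charge on N5 or N1. Which bonds are new? C4-C3 forms, joining the methylene end to the methyl-bearing carbon, and N5-C9 forms, joining the acetyl-bearing nitrogen to the nitro-bearing carbon. And what is gone? Two double bonds: C4-N1 drops to a single bond, and C3-C9 drops to a single bond. C3 and C9 are stereocentres in the product as drawn, each with one hydrogen.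

Electronic energies in the gas phase are used throughout; reaction energies are differences between the separate, relaxed molecules of the two sides; one set of geometries, optimised at B3LYP-D3(BJ)/def2-SVP, serves both levels. For this step the calculation gives a reaction energy of -45.5 kcal/mol at B3LYP-D3(BJ)/def2-SVP and of -47.7 kcal/mol at ωB97M-V/def2-TZVP; the shift is -2.2 kcal/mol. Among the 238 steps counted for this class, the median shift is -1.9 kcal/mol, with eight of ten between -2.9 kcal/mol and -0.7 kcal/mol; among those counted, this step lies inside that span. On a further step of the class, take 1.9 kcal/mol off its reaction energy at B3LYP-D3(BJ)/def2-SVP to estimate the one at ωB97M-V/def2-TZVP, give or take 1.2 kcal/mol (how far the span above reaches from its median); the margin tells how well the one level can stand in for the other in this class, not how accurate either is. Applied to this step, the rule turns -45.5 kcal/mol into -47.4 kcal/mol (less 1.9 kcal/mol); the value computed at ωB97M-V/def2-TZVP is -47.7 kcal/mol; 0.3 kcal/mol apart, inside the margin.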